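In the reaction `C[C:8]#[N+:2][N-:10][C:1](c1cccc(F)c1)=[C:3](C)[CH3:5]>>C/[CH:8]=[N:2]/[N:10]=[C:1](/c1cccc(F)c1)[C:3](C)=[CH2:5]`, the nitrile carbon C8 carries a methyl group, and the vinyl carbon C3 carries two methyl groups, one of which is C5, the carbon that holds H5. Next to C3 stands C1, which is bonded to N10 and carries a fluorophenyl ring with its fluorine meta to C1.

As drawn, from left to right, this step is a [1,6] shift of hydrogen from a methyl group, cis to the dipole on the far carbon of the vinyl group, to the nitrile carbon of an N-vinyl nitrile imine, giving an azine. This shift is one of two rival steps of this nitrile imine, and this calculation does not show it to beat the other, ring closure to a 4H-pyrazole.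

The reactant is an open chain with formal charges: N2 bears the positive one, N10 the negative one, and N2 stands between C8 and N10. N2-C8 is drawn as a triple bond and C3-C1 as the double bond of the vinyl group. The chain linking the two carbons that exchange the hydrogen reads C5, C3, C1, N10, N2, C8, six atoms from end to end. H5 is the hydrogen that moves: H5-C5 breaks and H5-C8 forms in the same step. In the product, C5 is a methylene end, as C5-C3 rises to a double bond and C3-C1 drops to a single bond. C1-N10 rises to a double bond, N2-C8 drops to a double bond, and C8 now bears the former H5 beside its methyl group. The product carries no formal charges.

Counted from the reactant at its lowest located minimum: electronic energies, gas phase, geometries from B3LYP-D3(BJ)/def2-SVP throughout. +2.3 kcal/mol: by so much this step's barrier moves from B3LYP-D3(BJ)/def2-SVP, 22.5 kcal/mol, to ωB97M-V/def2-TZVP, 24.8 kcal/mol. The median move among 99 steps of its class computed alike is +1.3 kcal/mol; eight of ten are found in the span from -0.2 kcal/mol to +2.3 kcal/mol: this step lies at the upper edge of that span. The steps scatter around the class's median move, +1.3 kcal/mol, by more than its size, so mind the allowance first; take what B3LYP-D3(BJ)/def2-SVP gives for the barrier of a next step computed alike, add the class's median, and the result estimates the ωB97M-V/def2-TZVP barrier within an allowance of 1.5 kcal/mol: in eight of ten cases or more a counted step stayed within the allowance. With nothing added this step's barriers at B3LYP-D3(BJ)/def2-SVP and at ωB97M-V/def2-TZVP lie 2.3 kcal/mol apart; the sum with the median, 23.8 kcal/mol, is 1.0 kcal/mol off, within the allowance. The 99 steps counted include this step.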